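Which bonds have to be made and broken in `c1ccc([C:9]#[N+:4][CH2-:2])cc1.Fc1ccc([C:6]#[CH:3])cc1>>Fc1ccc([C:6]2=[CH:3][CH2:2][N:4]=[C:9]2c2ccccc2)cc1`?

Two bonds have to be made, C9-C6 and C2-C3, and what has to be given up is one of the three bonds in each of C6-C3 and C9-N4. As drawn, from left to right, this step is a 1,3-dipolar cycloaddition of a nitrile ylide to an alkyne.

On the left stand two molecules. One is the nitrile ylide, `[CH2-:2][N+:4]#[C:9]c1ccccc1`. A phenyl ring sits on C9, a triple bond joins C9 to N4, and N4 is joined to C2, a methylene end. N4 carries the formal positive charge and C2 the formal negative charge. The other is the alkyne, `[CH:3]#[C:6]c1ccc(F)cc1`, with C6 and C3 as the two ends of its triple bond. C6 carries a phenyl ring with a fluorine atom at the position opposite the alkyne, and C3 carries one hydrogen atom.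

On the right stands one neutral molecule, `Fc1ccc([C:6]2=[CH:3][CH2:2][N:4]=[C:9]2c2ccccc2)cc1`, built on a five-membered ring of the atoms C9, C6, C3, C2 and N4. No atom is lost: the product holds every atom of both molecules. The new bond C9-C6 joins the phenyl-bearing carbon of the ylide to the aryl-bearing carbon of the alkyne. The new bond C2-C3 joins the methylene end to the alkyne carbon that bears hydrogen. C6-C3 is a double bond in the ring, and the carbon-nitrogen triple bond of the ylide appears there as a carbon-nitrogen double bond. Both formal charges are gone. The two aryl rings stand on neighbouring ring atoms, C9 and C6, and C2 carries two hydrogen atoms between N4 and C3.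

The comparison is of electronic energies in the gas phase; only the level of the energy changes: the geometries are those of B3LYP-D3(BJ)/def2-SVP; each reaction energy is taken between the separate, relaxed molecules of the two sides. From M06-2X/def2-TZVP to ωB97M-V/def2-TZVP this step's reaction energy goes from -89.7 kcal/mol to -95.0 kcal/mol; that is a shift of -5.3 kcal/mol. Over 296 counted steps of this class, the shift has a median of -4.8 kcal/mol, eight of ten from -5.7 kcal/mol to -4.2 kcal/mol; this step is among those counted and lies inside that span. For a further step in this class, the class's rule gives its reaction energy at ωB97M-V/def2-TZVP as the one at M06-2X/def2-TZVP less 4.8 kcal/mol, with a margin of 0.9 kcal/mol (how far the span above reaches from its median); that margin is on the change of level alone. On this step: -89.7 kcal/mol less 4.8 kcal/mol gives -94.5 kcal/mol, against -95.0 kcal/mol at ωB97M-V/def2-TZVP; 0.5 kcal/mol apart, inside the margin.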